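Azide plus alkene, two ways to join them; notes for later. Start with the azide `CC(C)[N:5]=[N+:2]=[N-:9]`: the isopropyl group sits on N5, N2 is the central nitrogen with the formal plus charge, and N9 is the open end with the formal minus charge and no substituent. Now the alkene `C[C:4](C)=[CH:3]CC#N`: C4 carries two methyl groups and no hydrogen, while C3 carries one hydrogen and a methylene that bears the cyano group. The cyano group hangs on that methylene and sits on neither alkene carbon.

Each end of the azide has to bond to one alkene carbon, and there are two ways to pair them up. The new bonds differ, while the atoms of the new ring stay the same. In the methyl-bearing carbon at terminal nitrogen path, `CC(C)[N:5]=[N+:2]=[N-:9].C[C:4](C)=[CH:3]CC#N>>CC(C)[N:5]1[N:2]=[N:9][C:4](C)(C)[C@H:3]1CC#N`, N5-C3 and N9-C4 form. That puts the isopropyl nitrogen beside the hydrogen-bearing C3 and the two methyl groups beside the unsubstituted N9 in `CC(C)N1N=NC(C)(C)[C@H]1CC#N`. In the methyl-bearing carbon at substituted nitrogen path, `CC(C)[N:5]=[N+:2]=[N-:9].C[C:4](C)=[CH:3]CC#N>>CC(C)[N:5]1[N:2]=[N:9][C@@H:3](CC#N)[C:4]1(C)C`, N5-C4 and N9-C3 form. Here `CC(C)[N:5]1[N:2]=[N:9][C@@H:3](CC#N)[C:4]1(C)C` has N5 with its isopropyl group bonded straight to C4 with its two methyl groups, and the methylene arm on C3 stands beside N9. On both paths C3-C4 drops to a single bond and N5-N2 drops to a single bond. Each product is a ring of five atoms: N5, N2, N9, C3 and C4.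

From the structures the forecaster reasoned that positive character would build on the alkene carbon that lags in bond formation. The forecaster thought that the dimethyl-capped C4 would bear that charge best. It reasoned that N9-C3 would then be the better-developed bond and that C4 would lean toward N5. The isopropyl on N5 and the two methyls on C4 would meet at that same forming bond. The forecaster judged that this meeting would cost something but would leave the electronic preference standing. The forecaster expected that the path with the methyl-bearing carbon at the substituted nitrogen would have the lower barrier, by a margin that this cost would erode.

Unless the sentence names something else, read every energy as electronic energy at ωB97M-V/def2-TZVP on geometries from B3LYP-D3(BJ)/def2-SVP in the gas phase and every barrier as measured from the separated molecules. On the order of the two barriers, the blind forecast that the methyl-bearing carbon at substituted nitrogen path would have the lower barrier holds: the barrier in electronic energy above the separated molecules at ωB97M-V/def2-TZVP//B3LYP-D3(BJ)/def2-SVP in the gas phase on the methyl-bearing carbon at substituted nitrogen path, 19.0 kcal/mol, is lower than that on the methyl-bearing carbon at terminal nitrogen path, 21.8 kcal/mol. The blind forecast of 1.5 kcal/mol for the gap by which the methyl-bearing carbon at substituted nitrogen path would lie below the other, both barriers taken in electronic energy above the separated molecules at ωB97M-V/def2-TZVP//B3LYP-D3(BJ)/def2-SVP in the gas phase, came out 1.3 kcal/mol too small, which counts as a hit.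

What do the saddle points look like? On each path the reacting atoms form a ring of five atoms. For the percentages ahead, bond orders are Wiberg bond orders in the IAO basis, at B3LYP-D3(BJ)/def2-SVP. With C3 at N5 and C4 at N9, the optimised structure has 2.15 Å for N5-C3 and 2.09 Å for N9-C4 at the transition state of the methyl-bearing carbon at terminal nitrogen path. N5-C3 stands at 34% of its change in bond order, and N9-C4 stands at 39% of its change in bond order. Swap the pairing, C4 at N5 and C3 at N9, and the saddle point has 2.17 Å for N5-C4 and 2.12 Å for N9-C3 at the transition state of the methyl-bearing carbon at substituted nitrogen path. N5-C4 stands at 33% of its change in bond order, and N9-C3 stands at 38% of its change in bond order.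

In the calculation, the methyl-bearing carbon at substituted nitrogen path is favoured over the methyl-bearing carbon at terminal nitrogen path, of the paths computed, and the barrier in electronic energy above the separated molecules at ωB97M-V/def2-TZVP//B3LYP-D3(BJ)/def2-SVP in the gas phase of the methyl-bearing carbon at substituted nitrogen path lies 2.8 kcal/mol below that of the methyl-bearing carbon at terminal nitrogen path. As for where the saddle points stand along the paths, the transition state is early in both paths. Past the saddle points both paths reach their rings, and the reaction energy in electronic energy between the separate, relaxed molecules of the two sides at ωB97M-V/def2-TZVP//B3LYP-D3(BJ)/def2-SVP in the gas phase on the methyl-bearing carbon at terminal nitrogen path, -32.1 kcal/mol, and that on the methyl-bearing carbon at substituted nitrogen path, -32.2 kcal/mol, are about the same. One more pair of barriers belongs in these notes: the barrier in electronic energy above the separated molecules at B3LYP-D3(BJ)/def2-SVP in the gas phase on the methyl-bearing carbon at terminal nitrogen path, 14.4 kcal/mol, is higher than that on the methyl-bearing carbon at substituted nitrogen path, 11.9 kcal/mol.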